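Reading `O=[C:6]1[CH:1]=[C:9](Br)[C@@H:2]1F>>O=[C:6]=[CH:1]/[C:9](Br)=[CH:2]/F` from the groups on its ring carbons, bromine sits on C9, fluorine on C2, a doubly bonded oxygen on C6, and one hydrogen each on C1 and C2. As drawn, from left to right, this step is an electrocyclic ring opening of a cyclobutenone to a vinylketene.

The cyclobutenone `O=[C:6]1[CH:1]=[C:9](Br)[C@@H:2]1F` is a four-membered ring of carbon atoms, and both the ketone carbon and one carbon-carbon double bond belong to that ring. Walk round it atom by atom. C6 carries the carbonyl oxygen and is joined to C1 and to C2. C1 bears a hydrogen and is doubly bonded to C9. C9 bears the bromine and is singly bonded to C2. C2 closes the ring back to C6; it holds the fluorine and a hydrogen, and it is the one stereocentre drawn in the reactant.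

The groups stand close to the bond that has to go. The fluorine sits directly on C2, one end of that bond, and the carbonyl carbon C6 is the other end. The bromine sits on C9, the ring neighbour of C2, and C9 is also an end of the ring double bond.

Now lay the two drawings side by side. The vinylketene `O=[C:6]=[CH:1]/[C:9](Br)=[CH:2]/F` is an open chain of four carbons, with the oxygen at one end and the fluorine at the other. Both drawings hold the same atoms: nothing enters and nothing leaves. C6-C2 breaks, and no other bond is lost. No bond forms between atoms that were unconnected in the ring. C6-C1 rises to a double bond, and this gives the ketene unit of oxygen, C6 and C1 in a row. C1-C9 drops to a single bond. C9-C2 rises to a double bond. Every group stays on the carbon that held it, with the bromine on C9, now an inner carbon of the chain, and the fluorine and a hydrogen on C2, now the end carbon. The stereocentre at C2 is gone in the product, and the drawing of the product fixes the geometry about its new double bond instead.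

A bond's progress is the share made of its change in Wiberg bond order from end to end of the path; the energies, electronic, in the gas phase, at B3LYP-D3(BJ)/def2-SVP, count from the minimum at the reactant end of the path. The step has a barrier of 20.4 kcal/mol and a reaction energy of -3.3 kcal/mol. At the saddle point C6-C2 measures 2.10 Å (bond order 0.40). There the breaking bond has come 57% of its way; in its class, 632 steps computed alike, the median is 59% and eight of ten lie between 56% and 63%: this step lies at the lower edge of that span. Up to a reaction energy of -1.5 kcal/mol, their median, these steps make up the half with the lower reaction energies, with saddle points at a median of 58%; the other half at 60%: in this class the bonds have come less far at the saddle points of the steps with the lower reaction energies; this step is of the half with the lower reaction energies. Beside two other classes computed alike, from the most downhill on, each with its median reaction energy and the median of how far the bonds have come at its saddle points: a 1,3-dipolar cycloaddition of a nitrile oxide to an alkene, 1,461 steps: -34.6 kcal/mol, 26%; a hetero-Diels-Alder reaction of a heterodiene with an alkene, 165 steps: -29.0 kcal/mol, 35%; this step's class, 632 steps: -1.5 kcal/mol, 59%. At the more reliable ωB97M-V/def2-TZVP the median reaction energy for the 1,3-dipolar cycloaddition of a nitrile oxide to an alkene would be about -45 kcal/mol in place of -34.6 kcal/mol.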